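`N[CH:3]=[O:8].[CH3:4][CH:9]=[CH2:7]`

Let us list the bonds on the board. C3-C7 forms, and O8-H4 forms, while C4-H4 breaks. Around them the multiple bonds shift: C7-C9 drops to a single bond, C9-C4 rises to a double bond, and C3-O8 drops to a single bond.

The two molecules are `N[CH:3]=[O:8]` and `[CH3:4][CH:9]=[CH2:7]`, and what we draw on the right is `N[CH:3]([OH:8])[CH2:7][CH:9]=[CH2:4]`. The hydrogen H4 leaves the methyl carbon C4 and ends on the carbonyl oxygen O8; the methylene end C7 joins the carbonyl carbon C3. If we trace C3, C7, C9, C4, H4 and O8 at the saddle point, the reacting atoms form a ring of six atoms.

Now we need an energy scale, and we write down the convention once: the level is B3LYP-D3(BJ)/def2-SVP in the gas phase and the energies are given in electronic energy, unless something else is named; a barrier is counted from the separated molecules. The saddle point and the minima on both sides were optimised there, and every other level we discuss is a single point on those structures.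

What do we want to know? How high is the barrier, and how does the number move when we change the level?

We take the shifts one level after another. To begin, set against B3LYP-D3(BJ)/def2-SVP, B3LYP/def2-SVP//B3LYP-D3(BJ)/def2-SVP raises the barrier, counted from the separated molecules, by 5.2 kcal/mol, both in electronic energy in the gas phase.

Going on to the next name on the board, set against B3LYP-D3(BJ)/def2-SVP, M06-2X/def2-TZVP//B3LYP-D3(BJ)/def2-SVP raises the barrier, counted from the separated molecules, by 3.0 kcal/mol, both in electronic energy in the gas phase.

For the remaining level, set against B3LYP-D3(BJ)/def2-SVP, ωB97M-V/def2-TZVP//B3LYP-D3(BJ)/def2-SVP raises the barrier, counted from the separated molecules, by 5.3 kcal/mol, both in electronic energy in the gas phase.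

With the shifts written down we turn to the barriers themselves, in the same order. At the geometry's own level the calculation gives a 38.0 kcal/mol barrier in electronic energy above the separated molecules at B3LYP-D3(BJ)/def2-SVP in the gas phase.

Next to it we write what the calculation gives as a 43.2 kcal/mol barrier in electronic energy above the separated molecules at B3LYP/def2-SVP//B3LYP-D3(BJ)/def2-SVP in the gas phase.

Then the calculation gives a 41.0 kcal/mol barrier in electronic energy above the separated molecules at M06-2X/def2-TZVP//B3LYP-D3(BJ)/def2-SVP in the gas phase.

In the remaining row the calculation gives a 43.3 kcal/mol barrier in electronic energy above the separated molecules at ωB97M-V/def2-TZVP//B3LYP-D3(BJ)/def2-SVP in the gas phase.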